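Which bonds change in the step `C[S@:7](=[O:6])[S:9][CH2:4]c1ccccc1>>C[S:7][OH:6].c1ccc([CH:4]=[S:9])cc1`, and what does the calculation give for its two sides?

The bond H4-O6 has to be made, and the bonds H4-C4 and S9-S7 have to be broken. The step drawn here, read from left to right, is a syn elimination of a thiosulfinate over five centres, giving a thiocarbonyl compound and a sulfenic acid.

The reactant `C[S@:7](=[O:6])[S:9][CH2:4]c1ccccc1` is one molecule, a chain in which the sulfur S7 is joined through the sulfur S9 to the benzylic carbon C4. S7 is a stereocentre as drawn, and it carries a methyl group. C4 carries a phenyl ring, and H4 is one of its two hydrogens. The oxygen O6 is drawn doubly bonded to S7. The reacting atoms H4, O6, S7, S9 and C4 form a ring of five atoms at the transition state.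

Two molecules stand on the product side. Loss of S9-S7 parts them: S7 and O6 end up in one, S9 and C4 in the other. One of them, `C[S:7][OH:6]`, is the sulfenic acid, with the former H4 on O6. S7-O6 drops to a single bond in it, and S7 bears no stereo mark in this drawing. The other, `[S:9]=[CH:4]c1ccccc1`, is the thiocarbonyl compound. C4-S9 rises to a double bond there, and S9 is a terminal sulfur, bonded to C4 alone. With H4 gone, C4 bears one hydrogen.

The class is one in which one molecule becomes two; for both reaction energies the reactant side's energy is taken off the product side's: a difference between the separate, relaxed molecules of the two sides; everything here is at B3LYP-D3(BJ)/def2-SVP in the gas phase, the geometries and harmonic frequencies too. This step has an electronic reaction energy of 12.6 kcal/mol; with zero-point energy it stands at 10.6 kcal/mol: a correction of -2.0 kcal/mol. The correction is a change in zero-point energy, the energy that every vibration keeps even at absolute zero: where one molecule splits, some of its vibrations turn into translation and rotation of the two parts, which takes from the product side's zero-point energy. For the 8,144 computed steps of whatever class in which one molecule becomes two, the largest with 24 non-hydrogen atoms, the median of the corrections is -3.8 kcal/mol and four in five fall between -5.0 kcal/mol and -2.4 kcal/mol; a step of an unknown class can go by this: take 3.8 kcal/mol off its electronic reaction energy, give or take 1.4 kcal/mol. Among 83 counted steps of this class the median correction is -2.5 kcal/mol; -2.8 kcal/mol to -2.0 kcal/mol holds four in five; the step told here stands at the upper end of that range. For a further step of the class: take 2.5 kcal/mol off its electronic reaction energy to obtain the one with zero-point energy; margin 0.5 kcal/mol (how far that range reaches from its median); the margins told here describe the correction's spread, not the reaction energy's accuracy. On this step the coarser rule gives 8.8 kcal/mol against 10.6 kcal/mol computed: 1.8 kcal/mol apart, outside the coarser rule's margin of 1.4 kcal/mol. With the class known, 12.6 kcal/mol less 2.5 kcal/mol comes to 10.1 kcal/mol, which leaves 0.5 kcal/mol to the computed 10.6 kcal/mol, inside the class's margin of 0.5 kcal/mol; here the class's rule comes nearer.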